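`c1c2c(c(C(N(c3[c:9]n(nc3)[C@@H](c3ccccc3)C(O)(C)C)C[CH:6]=[CH2:5])=O)n[nH]2)ccc1-c1c[nH]nc1`

Which bonds have to be made and broken here? You read C5-C9 and C5-C6 straight off the drawing: `c1c2c(c(C(N(c3[c:9]n(nc3)[C@@H](c3ccccc3)C(O)(C)C)C[CH:6]=[CH2:5])=O)n[nH]2)ccc1-c1c[nH]nc1>>c1n[nH]cc1-c1ccc2c(C(=O)N3C[CH:6][CH2:5][c:9]4n(ncc34)[C@H](C(O)(C)C)c3ccccc3)n[nH]c2c1`. C5-C9 forms. C5-C6 is a double bond in the reactant, and in the product C5-C6 is a single bond; you see no bond break anywhere in this drawing. As drawn, the step is a closure of a six-membered ring by an aryl radical on an allyl group.

Now, what sits around these atoms? C9 is the ring carbon that carries the unpaired electron in the reactant. One neighbour of C9 is a ring nitrogen, which bears the side chain with the phenyl and hydroxyl groups. The other neighbour of C9 is the ring carbon that holds the amide nitrogen. C5 is the terminal methylene of the allyl group. C6 is the inner carbon, joined through a methylene to that same amide nitrogen, and in the product C6 carries the unpaired electron.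

So you have two questions about the transition state. How close have C5 and C9 come, and what has happened to C5-C6? The computed structure has C5-C9 measuring 2.36 Å at the transition state and a C5-C6 distance of 1.35 Å in the transition structure. What do you compare that with? On one side you have C5-C6 at 1.32 Å at the path's start. On the other you have C5-C6 measuring 1.50 Å in the path's last minimum, and beside it a C5-C9 distance of 1.49 Å at the path's end.

Next come the energies. Here, the measure is gas-phase free energy (298 K, 1 atm, Grimme's treatment of low modes), from the minimum at the start of the path. The origin of both energies and geometries is OrbMol v2, a neural network potential. How high is the climb? The computation yields a barrier of 3.6 kcal/mol. And what is the balance of the whole step? For that you have a reaction energy that comes to -43.3 kcal/mol from start to end of the path. A single initial conformer lies behind the barrier. The potential imitates ωB97M-V/def2-TZVPD.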